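`Fc1cccc([C:9]#[N+:2][N-:4][C:7](c2ccccc2)=[O:3])c1`

Read the drawing from the carbon end. C9 carries a phenyl ring with fluorine in the meta position and is triple-bonded to N2, which bears a formal plus charge. N2 is joined to N4, which bears a formal minus charge, and N4 is joined to C7. C7 carries a plain phenyl ring and a double bond to O3. The reaction as drawn is `Fc1cccc([C:9]#[N+:2][N-:4][C:7](c2ccccc2)=[O:3])c1>>Fc1cccc(-[c:9]2[o:3][c:7](-c3ccccc3)[n:4][n:2]2)c1`. The step drawn here, read from left to right, is a ring closure of an N-acyl nitrile imine to a 1,3,4-oxadiazole. One new bond forms, C9-O3, and it links the two ends of the chain. In the drawn product, C9-N2 drops from a triple to a double bond, N4-C7 rises to a double bond and C7-O3 drops to a single bond. The product holds a five-membered ring.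

When a colleague hands me a barrier, I ask which barrier. How high is the climb to the saddle point, and how many different numbers can that height take? Does the answer move with the kind of energy, and does it move with the place where the count starts?

The level is ωB97M-V/def2-TZVP//B3LYP-D3(BJ)/def2-SVP in the gas phase and the energies are given in electronic energy, unless something else is named; a barrier is counted from the reactant at its lowest located minimum. On that footing the calculation finds a 5.1 kcal/mol barrier in electronic energy above the reactant at its lowest located minimum at ωB97M-V/def2-TZVP//B3LYP-D3(BJ)/def2-SVP in the gas phase.

Now the kinds of energy, one at a time. The next kind along brings a 4.7 kcal/mol barrier in electronic energy with zero-point energy above the reactant at its lowest located minimum at ωB97M-V/def2-TZVP//B3LYP-D3(BJ)/def2-SVP in the gas phase. Going from electronic energy to electronic energy with zero-point energy at B3LYP-D3(BJ)/def2-SVP in the gas phase moves the barrier, counted from the reactant at its lowest located minimum, by 0.4 kcal/mol, which counts as about the same. Enthalpy comes next, with a 4.1 kcal/mol barrier in enthalpy above the reactant at its lowest located minimum at ωB97M-V/def2-TZVP//B3LYP-D3(BJ)/def2-SVP in the gas phase.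

The height that enters a rate expression is the work it takes, at a set temperature and pressure, to carry the molecules up to the saddle point. The first free-energy figure is a 5.9 kcal/mol barrier in free energy (harmonic, 1 atm) above the reactant at its lowest located minimum at ωB97M-V/def2-TZVP//B3LYP-D3(BJ)/def2-SVP in the gas phase. The treatment of low modes is the next thing to look at, and here the computed figure is a 5.5 kcal/mol barrier in free energy (low modes after Grimme, 1 atm) above the reactant at its lowest located minimum at ωB97M-V/def2-TZVP//B3LYP-D3(BJ)/def2-SVP in the gas phase. The standard state comes last. With the harmonic treatment it leaves a 5.9 kcal/mol barrier in free energy (harmonic, 1 M) above the reactant at its lowest located minimum at ωB97M-V/def2-TZVP//B3LYP-D3(BJ)/def2-SVP in the gas phase. With the low modes treated as well, the figure to quote is a 5.5 kcal/mol barrier in free energy (low modes after Grimme, 1 M) above the reactant at its lowest located minimum at ωB97M-V/def2-TZVP//B3LYP-D3(BJ)/def2-SVP in the gas phase. Going from electronic energy to free energy (low modes after Grimme, 1 M) at B3LYP-D3(BJ)/def2-SVP in the gas phase moves the barrier, counted from the reactant at its lowest located minimum, by 0.4 kcal/mol, which counts as about the same.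

From where does the count start? So far the zero has been the reactant at its lowest located minimum. The step has one molecule on each side. The minimum at the reactant end of the path is a starting point of its own, with a 5.1 kcal/mol barrier in electronic energy above the minimum at the reactant end of the path at ωB97M-V/def2-TZVP//B3LYP-D3(BJ)/def2-SVP in the gas phase.

Where does the step lead? The step delivers a reaction energy in electronic energy between the minima at the two ends of the path at ωB97M-V/def2-TZVP//B3LYP-D3(BJ)/def2-SVP in the gas phase that comes to -41.6 kcal/mol. The calculation also has a reaction energy in electronic energy between the minima at the two ends of the path at B3LYP-D3(BJ)/def2-SVP in the gas phase that comes to -32.7 kcal/mol.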